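`COC(=O)[N-:4]/[N+:8](C)=[N:1]/C.COC(=O)[CH:9]=[CH2:6]>>COC(=O)[N:4]1[N:8](C)[N:1](C)[CH2:6][C@@H:9]1C(=O)OC`

`COC(=O)[N-:4]/[N+:8](C)=[N:1]/C.C[CH:9]=[CH2:6]>>COC(=O)[N:4]1[N:8](C)[N:1](C)[CH2:6][C@@H:9]1C`

Read from left to right, both reactions drawn here are of one class: each is a 1,3-dipolar cycloaddition of an azimine to an alkene.

The single change between the two structures is the group on C9: a methoxycarbonyl group in the methoxycarbonyl member and a methyl group in the methyl member. Both members share one azimine, a chain of three nitrogen atoms. Its end atom N4 carries a formal negative charge and a methoxycarbonyl group of its own. Its middle atom N8 carries a formal positive charge and a methyl group, and its other end atom N1 carries a methyl group and is drawn double-bonded to N8. The alkene partner is methyl acrylate in the methoxycarbonyl member and propene in the methyl member. In each, C6 is a methylene end and C9 bears one hydrogen and the varied group. In both reactions, two bonds form: N1-C6 and N4-C9. No bond breaks as drawn; N1-N8 drops to a single bond, and C6-C9 drops to a single bond. The changed group stands directly on C9, an atom that gains a bond. Each product is neutral and holds a saturated five-membered ring of three nitrogen atoms and two carbon atoms. Around that ring run N4, N8, N1, C6 and C9, with C9 closing back onto N4 as a stereocentre that retains the varied group.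

The numbers compared are electronic energies in the gas phase; the energies at both levels rest on the geometries optimised at B3LYP-D3(BJ)/def2-SVP; the zero of both barriers is the separated molecules; at 1.0 kcal/mol or less a gap counts as too close to call.

The barriers at B3LYP-D3(BJ)/def2-SVP are 3.1 kcal/mol for the methoxycarbonyl member and 4.2 kcal/mol for the methyl member, a gap of 1.1 kcal/mol with the methoxycarbonyl member as the lower.

At B3LYP-D3(BJ)/def2-TZVP the barrier is 9.4 kcal/mol for the methoxycarbonyl member and 9.8 kcal/mol for the methyl member; with 0.4 kcal/mol between the two, the barriers are too close to call.

Set against B3LYP-D3(BJ)/def2-SVP, B3LYP-D3(BJ)/def2-TZVP moves the methoxycarbonyl member's barrier by +6.3 kcal/mol and the methyl member's by +5.6 kcal/mol; the methyl member's barrier less the methoxycarbonyl member's makes a gap of +1.1 kcal/mol before the change and of +0.4 kcal/mol after, a move of 0.7 kcal/mol.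

Across 189 counted pairs of 162 reactions in this class, the sizes of the moves have these medians: 6.3 kcal/mol for a barrier, 0.7 kcal/mol for a gap; for eight of ten gaps the move is 1.3 kcal/mol or less; the order that is called at B3LYP-D3(BJ)/def2-SVP, in 117 pairs, stands at B3LYP-D3(BJ)/def2-TZVP in 86, is turned round in none and is too close to call in 31; this pair is one of those counted.

Where a further pair of the class comes in, the gap at B3LYP-D3(BJ)/def2-SVP stands for the gap at B3LYP-D3(BJ)/def2-TZVP, give or take 1.3 kcal/mol in eight cases of ten; against a gap's 0.7 kcal/mol, a barrier's own median move is 6.3 kcal/mol: twice as much or more; the 1.3 kcal/mol comes from the spread of the gaps' moves and says nothing of the error of either level.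

This pair's gap moves by 0.7 kcal/mol, within the allowance of 1.3 kcal/mol; the methoxycarbonyl member has the lower barrier at B3LYP-D3(BJ)/def2-SVP; at B3LYP-D3(BJ)/def2-TZVP the two are too close to call.

How often such an estimate holds was counted on some computed cases of the class; for further cases it may hold less often.

The members are compared by their exo transition states, and the endo ones are left out.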